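Curtius step, cyclopropane case, notes for later. As drawn: `CC(=O)OC[C:8]1([C:5](=O)[N:3]=[N+:4]=[N-:6])CC1>>CC(=O)OC[C:8]1([N:3]=[C:5]=O)CC1.[N:4]#[N:6]`. Start with the neighbours of the reacting atoms. The molecule carries a cyclopropane ring, three carbons as drawn. C8 is one of those ring carbons and bears no hydrogen: its four bonds go to the two ring methylene carbons, to the methylene carbon of the acetoxymethyl arm, and to C5. That arm ends in an acetate ester, and none of its atoms bears a label. C5 is the carbonyl carbon of the acyl azide, bonded to C8, to its oxygen and to N3. The azide runs N3, N4, N6 in that sequence, with a formal positive charge drawn on N4 and a formal negative charge on N6. N3 has a single bond to C5 and a double bond to N4, and N4-N6 is drawn double.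

Now the product side. The isocyanate has C8 bonded to N3, and C5 stands between N3 and its oxygen, with double bonds to both. The other product is dinitrogen, made of N4 and N6. Neither product structure has formal charges drawn on it. So the substituted ring carbon has to change partners: C8-C5 breaks and C8-N3 forms in the same step. N3-N4 breaks as well, which frees N4 and N6 as the small molecule. C5-N3 rises to a double bond and N4-N6 rises to a triple bond. C8 keeps both of its ring bonds and its arm. The ester group is drawn identically on both sides of the arrow. One saddle point carries all of this. How high is the barrier?

Each number in a solvent rests on single points at the gas-phase geometries, in electronic energy at B3LYP-D3(BJ)/def2-SVP, and is set against the gas phase; the barrier is counted from the minimum at the reactant end of the path; up to 0.5 kcal/mol counts as about the same. The calculation finds a barrier of 38.7 kcal/mol in the gas phase for this step. In acetonitrile the conductor-like model lowers the barrier by 0.9 kcal/mol and SMD lowers it by 0.4 kcal/mol: the second counts as about the same as in the gas phase. In toluene the conductor-like model lowers the barrier by 0.5 kcal/mol and SMD raises it by 0.1 kcal/mol: both count as about the same as in the gas phase. Between the two solvents in the conductor-like model the barrier differs by 0.4 kcal/mol, which counts as about the same. Charges are IAO charges. The labelled atoms are C8, C5, N3, N4 and N6 as drawn: C8-N3 forms, C8-C5 and N3-N4 break, C5-N3 rises to a double bond and N4-N6 rises to a triple bond. The labelled atoms bear 0.39 e less charge, whatever its sign, at the transition state than at the reactant end of the path. Take 100 steps computed alike whose labelled atoms bear over 0.10 e less charge, signs aside, at the transition state: acetonitrile in the conductor-like model lowers the barrier in 31 of them, leaves it about the same in 36 and raises it in 33; this step is among the 31 with the lower barrier; in SMD acetonitrile leaves this step's barrier about the same. With the geometries unchanged, a better level, ωB97M-V/def2-TZVP, gives this step a gas-phase barrier of 31.2 kcal/mol.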